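`C/[N+:7]([CH2-:8])=[CH:3]/[C:5](C)=O.CS[C:9]#[CH:2]`

The bonds to make run from C3 and C8 of `C/[N+:7]([CH2-:8])=[CH:3]/[C:5](C)=O` to C2 and C9 of `CS[C:9]#[CH:2]`. Two bonds form, and in the drawing none breaks. C2-C9 is a triple bond on the left of the arrow and a double bond on the right, and C3-N7 goes from a double bond to a single bond. I fix what sits where. C3 bears the acetyl group and one hydrogen. C8 is the methylene end, joined to N7. C9 bears the methylthio group. C2 bears one hydrogen.

There are two ways to pair these four carbons. I write out the one that puts C3 on C2: `C/[N+:7]([CH2-:8])=[CH:3]/[C:5](C)=O.CS[C:9]#[CH:2]>>CS[C:9]1=[CH:2][C@@H:3]([C:5](C)=O)[N:7](C)[CH2:8]1`. Here C3-C2 forms and C8-C9 forms. This is the substituted carbon at unsubstituted carbon path. Its product is `CSC1=C[C@@H](C(C)=O)N(C)C1`.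

Now the other pairing: `C/[N+:7]([CH2-:8])=[CH:3]/[C:5](C)=O.CS[C:9]#[CH:2]>>CS[C:9]1=[CH:2][CH2:8][N:7](C)[C@@H:3]1[C:5](C)=O`. Here C3-C9 forms and C8-C2 forms. This is the substituted carbon at substituted carbon path. Its product is `CSC1=CCN(C)[C@@H]1C(C)=O`. I count the ring in each product. Each has five ring atoms, one of them nitrogen.

Three things are open. How long are the new bonds at each transition state? How high is each barrier? Where do the two paths part, if they part at all?

I take the transition states one at a time and look at the two forming bonds. For the pairing of C3 with C2, the optimised structure gives this: C3-C2 at the transition state of the substituted carbon at unsubstituted carbon path, 2.43 Å, and C8-C9, 2.40 Å, are about the same. I turn to the pairing of C3 with C9. There C8-C2 at the transition state of the substituted carbon at substituted carbon path, 2.26 Å, is shorter than C3-C9, 2.63 Å. In both transition states the acetyl carbonyl group is s-cis to the reacting C3-N7 double bond.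

Now the energies. Unless something else is named, barriers are counted from the separated molecules and given in electronic energy, in the gas phase, at ωB97M-V/def2-TZVP//B3LYP-D3(BJ)/def2-SVP. Each path has its barrier, and I set the two side by side: the barrier in electronic energy above the separated molecules at ωB97M-V/def2-TZVP//B3LYP-D3(BJ)/def2-SVP in the gas phase on the substituted carbon at substituted carbon path, 3.1 kcal/mol, and that on the substituted carbon at unsubstituted carbon path, 3.1 kcal/mol, are about the same. I want the gap as a number of its own. Here it is: the barrier in electronic energy above the separated molecules at ωB97M-V/def2-TZVP//B3LYP-D3(BJ)/def2-SVP in the gas phase of the substituted carbon at unsubstituted carbon path and that of the substituted carbon at substituted carbon path lie 0.0 kcal/mol apart, which counts as about the same. That brings me to the verdict: the substituted carbon at unsubstituted carbon path and the substituted carbon at substituted carbon path lie too close to name a winner.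

I still want to know what the two saddle points look like beside each other. One convention for what comes next: bond orders are Wiberg bond orders in the IAO basis and charges are IAO charges, at B3LYP-D3(BJ)/def2-SVP. Which of the two new bonds has come further in the pairing of C3 with C2? At the transition state of the substituted carbon at unsubstituted carbon path, C8-C9 and C3-C2 are about equally far along. Where on each path does the transition state stand? The transition state is early in both paths.

Now the charges, atom by atom, starting from the partner with the nitrogen. The two paths are about the same in the charge on C3 and the charge on C8, all at the transition state. I move to the two carbons of the other partner. In the pairing of C3 with C2, the calculation has C2 with a charge of -0.27 e at the transition state of the substituted carbon at unsubstituted carbon path and C9 with a charge of -0.24 e. In the pairing of C3 with C9, it has C2 with a charge of -0.27 e at the transition state of the substituted carbon at substituted carbon path and C9 with a charge of -0.23 e.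

Past the saddle points lie the two rings. For these products, the reaction energy in electronic energy between the separate, relaxed molecules of the two sides at ωB97M-V/def2-TZVP//B3LYP-D3(BJ)/def2-SVP in the gas phase on the substituted carbon at substituted carbon path, -73.0 kcal/mol, and that on the substituted carbon at unsubstituted carbon path, -73.9 kcal/mol, are about the same. I end with the barriers once more, from the method behind the geometries: the barrier in electronic energy above the separated molecules at B3LYP-D3(BJ)/def2-SVP in the gas phase on the substituted carbon at unsubstituted carbon path, 0.1 kcal/mol, is higher than that on the substituted carbon at substituted carbon path, -1.2 kcal/mol.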